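The reaction to read is `C[O:3][C:2](C)(C)[CH2:1][OH:5]>>C[O:3][CH2:1][C:2](C)(C)[OH:5]`, in which C2-O5 and C1-O3 must form and C2-O3 and C1-O5 must break. Two carbon-oxygen bonds form and two carbon-oxygen bonds break: this pattern the step shares with the other members of its class, steps that start from one molecule, all from two public data sets, all recomputed alike. The sorting looks at the changing bonds and at which of them share an atom, at nothing beyond in the molecule; the members hold up to 9 non-hydrogen atoms. The reactant is an open chain with five carbons and two oxygens, holding a primary alcohol and a methyl ether on adjacent carbons. C1 is a methylene carbon: it bears two hydrogens, the hydroxyl oxygen O5 and C2. C2 carries no hydrogen; its four substituents are two methyl groups, the ether oxygen O3 and C1. O3 bears one methyl group besides C2, and O5 bears one hydrogen besides C1. In the reactant O3 and O5 are linked through C2 and C1, a path of two carbons. Both oxygens are neutral as drawn, and no formal charge appears on either side of the reaction. At the saddle point C1, C2, O3 and O5 form a ring of four atoms. New in the product are the C1-O3 bond, which leaves C1 bearing the methoxy group, and the C2-O5 bond, which leaves C2 bearing the hydroxyl group: a tertiary alcohol with a methyl ether on the methylene carbon. On geometries from B3LYP-D3(BJ)/def2-SVP throughout: electronic energies in the gas phase, with barriers from the minimum at the reactant end of the path. This step's barrier is 81.0 kcal/mol at B3LYP/def2-SVP and 80.8 kcal/mol at B3LYP-D3(BJ)/def2-SVP: it moves by -0.2 kcal/mol. In its class, 127 steps computed alike, the same change comes to -0.3 kcal/mol in the median and to between -0.6 kcal/mol and 0.0 kcal/mol in eight of ten: this step lies inside that span. A small median move, -0.3 kcal/mol: the allowance is what to mind; take the barrier at B3LYP/def2-SVP of a next step computed alike and add the median of its class; the barrier at B3LYP-D3(BJ)/def2-SVP should lie within 0.3 kcal/mol of that: in the class itself that held for eight of ten or more of the steps. If nothing is added, this step's barrier at B3LYP/def2-SVP is 0.2 kcal/mol off the one at B3LYP-D3(BJ)/def2-SVP; with the median added the sum reads 80.7 kcal/mol and misses by 0.1 kcal/mol: within the allowance. The 127 steps counted include this step.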